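`Br[c:6]1[cH:2][cH:1]o[cH:5]1.CO/[CH:3]=[CH:8]/[N+](=O)[O-]`

Six atoms form the ring in which the bonds change, and that ring is what I look at first on the drawing. Four of them, C1, C2, C6 and C5, belong to `Br[c:6]1[cH:2][cH:1]o[cH:5]1`, where bromine stands on C6 and the ring oxygen joins C1 to C5. The other two, C3 and C8, belong to `CO/[CH:3]=[CH:8]/[N+](=O)[O-]`, with the methoxy group on C3 and the nitro group on C8. Two new bonds must form, one at C1 and one at C5, and there are two ways to pair the ends. The para pairing joins C1 to C8 and C5 to C3, drawn here in its endo form: `Br[c:6]1[cH:2][cH:1]o[cH:5]1.CO/[CH:3]=[CH:8]/[N+](=O)[O-]>>CO[C@@H:3]1[C@@H:5]2O[C@@H:1]([CH:2]=[C:6]2Br)[C@H:8]1[N+](=O)[O-]`. The meta pairing joins C1 to C3 and C5 to C8, again drawn in its endo form: `Br[c:6]1[cH:2][cH:1]o[cH:5]1.CO/[CH:3]=[CH:8]/[N+](=O)[O-]>>CO[C@@H:3]1[C@@H:1]2O[C@@H:5]([C:6](Br)=[CH:2]2)[C@H:8]1[N+](=O)[O-]`. Each pairing runs in an endo and an exo form, with the same new bonds in both. That gives four paths to compare.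

Which pairing, and which form, comes to the lowest barrier? Do the two forms of one pairing lie apart? And what differs among the four transition states?

Take the bonds in turn. For what comes next, the charges are IAO charges and the bond orders are of Wiberg's kind, in the IAO basis, at B3LYP-D3(BJ)/def2-SVP. In each product as drawn, C2-C6 rises to a double bond, while C1-C2, C6-C5 and C3-C8 each drop to a single bond. The new bonds are the ones I want to follow. Take the endo para path, which ends in `CO[C@H:3]1[C@H:8]([N+](=O)[O-])[C@@H:1]2[CH:2]=[C:6](Br)[C@H:5]1O2`: C1-C8 has covered 36% of the way to its product bond order at the transition state of the endo para path, and C5-C3 has covered 61% of the way to its product bond order. Next comes the exo para path, which ends in `CO[C@@H:3]1[C@@H:8]([N+](=O)[O-])[C@@H:1]2[CH:2]=[C:6](Br)[C@H:5]1O2`: C1-C8 has covered 42% of the way to its product bond order at the transition state of the exo para path, and C5-C3 has covered 51% of the way to its product bond order. With the meta pairing the new bonds are C1-C3 and C5-C8. The endo meta path ends in `CO[C@H:3]1[C@H:8]([N+](=O)[O-])[C@H:5]2O[C@@H:1]1[CH:2]=[C:6]2Br`, and there C1-C3 has covered 59% of the way to its product bond order at the transition state of the endo meta path, and C5-C8 has covered 38% of the way to its product bond order. The exo meta path ends in `CO[C@@H:3]1[C@@H:8]([N+](=O)[O-])[C@H:5]2O[C@@H:1]1[CH:2]=[C:6]2Br`, and there C1-C3 has covered 54% of the way to its product bond order at the transition state of the exo meta path, and C5-C8 has covered 43% of the way to its product bond order.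

How high does each transition state lie? From here on, energies are given in electronic energy at ωB97M-V/def2-TZVP//B3LYP-D3(BJ)/def2-SVP in the gas phase and a barrier is counted from the separated molecules, unless something else is named. In rising order of the barrier in electronic energy above the separated molecules at ωB97M-V/def2-TZVP//B3LYP-D3(BJ)/def2-SVP in the gas phase: the exo para path, 22.5 kcal/mol, and the endo para path, 22.7 kcal/mol, about the same; the endo meta path, 24.2 kcal/mol, and the exo meta path, 24.3 kcal/mol, about the same. For the two para paths, the barrier in electronic energy above the separated molecules at ωB97M-V/def2-TZVP//B3LYP-D3(BJ)/def2-SVP in the gas phase of the exo para path and that of the endo para path lie 0.2 kcal/mol apart, which counts as about the same. The exo para path and the endo para path lie too close to name a winner. Across the two pairings, the barrier in electronic energy above the separated molecules at ωB97M-V/def2-TZVP//B3LYP-D3(BJ)/def2-SVP in the gas phase of the endo meta path lies 1.7 kcal/mol above that of the exo para path. Setting the exo meta path beside that same exo para path, the barrier in electronic energy above the separated molecules at ωB97M-V/def2-TZVP//B3LYP-D3(BJ)/def2-SVP in the gas phase of the exo para path lies 1.8 kcal/mol below that of the exo meta path.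

And the products, once formed? In rising order of the reaction energy in electronic energy between the separate, relaxed molecules of the two sides at ωB97M-V/def2-TZVP//B3LYP-D3(BJ)/def2-SVP in the gas phase: the exo meta path, -12.9 kcal/mol, and the endo para path, -12.5 kcal/mol, and the exo para path, -12.4 kcal/mol, about the same; the endo meta path, -11.2 kcal/mol.

Where along the path do the four transition states stand? The transition state is central in all four paths. Inside the endo para path, C5-C3 is further along than C1-C8 at the transition state of the endo para path.

Now the charge on C1, one of the two ring carbons that take a new bond. In rising order of the charge on C1 at the transition state: the endo meta path, 0.05 e, and the exo meta path, 0.05 e, about the same; the endo para path, 0.08 e, and the exo para path, 0.09 e, about the same. Does the charge on C1 go along with the barrier?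

Among the four paths, in every pair that differs in both, the lower barrier in electronic energy above the separated molecules at ωB97M-V/def2-TZVP//B3LYP-D3(BJ)/def2-SVP in the gas phase goes with the more positive charge on C1 at the transition state.

Now C5, bonded to C6 and to the ring oxygen. In rising order of the charge on C5 at the transition state: the exo para path, 0.01 e; the endo para path, 0.04 e; the endo meta path, 0.07 e, and the exo meta path, 0.08 e, about the same. Does the charge on C5 go along with the barrier?

Among the four paths, in every pair that differs in both, the lower barrier in electronic energy above the separated molecules at ωB97M-V/def2-TZVP//B3LYP-D3(BJ)/def2-SVP in the gas phase goes with the less positive charge on C5 at the transition state.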